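`C=C/[CH:5]=[N+:3](/C)[O-:1].C1CC1[C:9]#[CH:4]>>C=C[C@@H:5]1[N:3](C)[O:1][CH:4]=[C:9]1C1CC1`

`CC(=O)/[CH:5]=[N+:3](/C)[O-:1].C1CC1[C:9]#[CH:4]>>CC(=O)[C@@H:5]1[N:3](C)[O:1][CH:4]=[C:9]1C1CC1`

The two reactions shown share their class: either one, taken from left to right as drawn, is a 1,3-dipolar cycloaddition of a nitrone to an alkyne.

In the vinyl member and in the acetyl member alike, the left-hand side pairs the nitrone with one alkyne, a terminal alkyne that has C4 as its hydrogen-bearing end and C9 as the carbon holding a cyclopropyl ring. The nitrone has a double bond C5-N3, with the formal positive charge on N3 and the formal negative charge on O1. The right-hand side of each reaction is one neutral molecule, with a ring of five atoms running O1, N3, C5, C9, C4 and back to O1. That ring contains two bonds absent from the left-hand side: C5-C9 and O1-C4 form. No drawn bond is gone entirely; C5-N3 drops to a single bond, and C9-C4, a triple bond on the left, drops to a double bond on the right. The one group that is changed is the substituent on C5: a vinyl group in the vinyl member, an acetyl group in the acetyl member. On both sides of each reaction that group sits directly on C5, an atom whose bonds change. Its own double bond, carbon-carbon in the vinyl member and carbon-oxygen in the acetyl member, starts at the atom bonded to C5.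

The structures of reactants and products were optimised once, at B3LYP-D3(BJ)/def2-SVP, and both levels use them; reaction energies are ranked with their signs, the more negative being the lower, and not ranked at 1.0 kcal/mol or less apart; neither the kind of energy nor the medium changes: each number is an electronic reaction energy in the gas phase; for both members the reaction energy is taken between the separate, relaxed molecules of the two sides, right-hand side less left-hand side.

The reaction energies at B3LYP-D3(BJ)/def2-SVP are -41.5 kcal/mol (the vinyl member) and -46.3 kcal/mol (the acetyl member); the acetyl member's reaction energy is the lower of the two, by 4.8 kcal/mol.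

The vinyl member's reaction energy at B3LYP-D3(BJ)/def2-TZVP amounts to -34.1 kcal/mol, the acetyl member's to -39.1 kcal/mol; the difference comes to 5.0 kcal/mol, and the lower value belongs to the acetyl member.

Subtracting the vinyl member's reaction energy from the acetyl member's gives the energy of a formal exchange: the acetyl member's reaction forwards, the vinyl member's backwards.

Putting B3LYP-D3(BJ)/def2-TZVP in place of B3LYP-D3(BJ)/def2-SVP shifts the vinyl member's reaction energy by +7.4 kcal/mol and the acetyl member's by +7.2 kcal/mol; that takes the difference from -4.8 kcal/mol to -5.0 kcal/mol: a change of 0.2 kcal/mol.

For this class the count runs over 482 pairs, which draw on 461 reactions: a reaction energy shifts by 7.5 kcal/mol in the median, a difference by 0.6 kcal/mol (sizes only); eight in ten differences change by 1.1 kcal/mol at most; 315 pairs can be ranked at B3LYP-D3(BJ)/def2-SVP, and at B3LYP-D3(BJ)/def2-TZVP the ranking is unchanged in 285, reversed in none and lost, as too close, in 30; this pair is one of the pairs counted for the class.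

For one more pair from the class, the difference at B3LYP-D3(BJ)/def2-SVP is kept as the estimate at B3LYP-D3(BJ)/def2-TZVP, with 1.1 kcal/mol either way covering eight cases out of ten; of the 315 ranked pairs the ranking survives in 285; a difference changes by 0.6 kcal/mol in the median, a reaction energy on its own shifts by 7.5 kcal/mol: at least twice as much; whether either level is right in itself, these counts do not say.

This pair's own difference changes by 0.2 kcal/mol between the two settings, within the rule's 1.1 kcal/mol; and the acetyl member keeps the lower reaction energy from B3LYP-D3(BJ)/def2-SVP to B3LYP-D3(BJ)/def2-TZVP.

How often such an estimate holds was counted on some computed cases of the class; for further cases it may hold less often.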